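On seeing the structures, the forecaster thought of a shift of a carbon group from one carbon to its neighbour. The starting material is `[H]/N=C(/N)C(N)(N)[C-]=[NH2+]`, with labels `[H]/N=[C:4](/N)[C:6](N)(N)[C-:2]=[NH2+:1]`, and the product is `[H]/N=[C:4](/N)[C:2]([NH2:1])=[C:6](N)N`. As drawn, C2 carries a negative formal charge and N1 next to it a positive one. C6 holds two amino groups and the amidine carbon C4. In the step the C2-C4 bond forms and the C6-C4 bond breaks. In the drawn product C2 and C6 are joined by a double bond, N1 is a plain amino nitrogen, and the formal charges are gone. The three carbons C2, C4 and C6 make up a ring of three atoms at the transition state.

The forecaster reasoned that C4 could bridge C2 and C6, since it brings a pi system of its own that should take up electron density from C2 while it still holds on to C6. It expected the lone pairs of the two amino groups on C6 to feed whatever electron shortage would develop there as C4 leaves. The forecaster judged that the charged starting material should lie high in energy and that the neutral, conjugated product should lie much lower. The forecaster concluded that the transition state would therefore come early, with the breaking bond expected to be stretched only a little beyond a normal single bond and the forming bond expected to be still long. The forecaster argued that a migrating group helped in this way should need a moderate barrier, which it expected to lie below that of a plain alkyl shift.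

Now to the calculation, geometry before energy. The saddle point it finds has a single imaginary frequency of 538i cm-1, and the path runs in one stage. The distances within the ring of three carbons come out as 1.95 Å for C2-C4 and 1.94 Å for C6-C4 at the transition state. For reference, the calculation gives C6-C4 at 1.56 Å at the reactant end of the path, and C2-C4 at 1.47 Å at the product end of the path.

How far have the two bonds changed at that point? A word on terms: by bond order is meant the Wiberg bond order in the IAO basis, by charge the IAO charge, at B3LYP-D3(BJ)/def2-SVP. The calculation gives a C2-C4 bond order of 0.39 at the transition state and a C6-C4 bond order of 0.43. By this count, the two forming and breaking bonds have made 44% of their change in bond order on average.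

The energies need a convention too: unless something else is named, an energy here is an electronic energy at M06-2X/def2-TZVP on geometries from B3LYP-D3(BJ)/def2-SVP in the gas phase, and a barrier is counted from the minimum at the reactant end of the path. For the climb the calculation gives a 29.3 kcal/mol barrier in electronic energy above the minimum at the reactant end of the path at M06-2X/def2-TZVP//B3LYP-D3(BJ)/def2-SVP in the gas phase. For the whole step it gives a reaction energy of -42.3 kcal/mol in electronic energy between the minima at the two ends of the path at M06-2X/def2-TZVP//B3LYP-D3(BJ)/def2-SVP in the gas phase.

That leaves the guesses, one at a time. On the forming bond, the blind forecast of 2.05 Å for C2-C4 at the transition state came out 0.10 Å too long, which counts as a hit. On the breaking bond, the forecast of 1.72 Å for C6-C4 came out 0.22 Å too short. On where the saddle point lies along the path, the blind forecast that the transition state would be early does not hold: the saddle point is central. On the height of the climb, the blind forecast of 12.0 kcal/mol for the barrier in electronic energy above the minimum at the reactant end of the path at M06-2X/def2-TZVP//B3LYP-D3(BJ)/def2-SVP in the gas phase came out 17.3 kcal/mol too low.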